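Which bonds change in this step, and how high is its barrier when two kinds of calculation are set side by side? Start with the drawing: `C[S@:4](=[O:1])[C:2](C)(C)[CH2:8]C1CCC1>>C[S:4][OH:1].C[C:2](C)=[CH:8]C1CCC1`. As drawn, from left to right, this step is a sulfoxide syn elimination. In the reactant, sulfur S4 is a stereocentre and carries a methyl group, the oxygen O1 by a double bond, and C2. C2 is a quaternary carbon with two methyl groups, S4 and C8. C8 is a methylene carbon bearing H8, a second hydrogen and a cyclobutyl group, whose ring has four carbons. Read along the chain O1, S4, C2, C8, H8: its two ends are the oxygen and the hydrogen that passes to it. The H8-O1 bond forms and the H8-C8 bond breaks. The C2-S4 bond breaks too, and the molecule parts in two. The C8-C2 bond rises to a double bond, and the S4-O1 bond drops to a single bond. New in the products are a hydroxyl group at O1, whose sulfur now bears only its methyl group and O1, and an alkene with two methyl groups on C2 and the cyclobutyl group and one hydrogen on C8. Electronic energies in the gas phase, barriers from the reactant at its lowest located minimum; both levels on geometries from B3LYP-D3(BJ)/def2-SVP. +0.9 kcal/mol: by so much this step's barrier moves from M06-2X/def2-TZVP, 33.8 kcal/mol, to ωB97M-V/def2-TZVP, 34.7 kcal/mol. In its class 121 steps are computed alike, median move +1.5 kcal/mol; the middle eight tenths reach from +1.0 kcal/mol to +1.8 kcal/mol: this step lies under the lower end of that span. On a next step computed alike the M06-2X/def2-TZVP barrier and the class's median together estimate the barrier that ωB97M-V/def2-TZVP would give, allowance 0.5 kcal/mol: in eight of ten cases or more a counted step stayed within the allowance. With no median added, this step's two barriers, 33.8 kcal/mol and 34.7 kcal/mol, are 0.9 kcal/mol apart; counting the median in, the sum is 35.3 kcal/mol, the distance 0.6 kcal/mol: outside the allowance. This step is not among the 121 steps counted.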